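Two bonds to track in `Fc1c(F)c(F)c(C(c2c(F)c(F)c(F)c(F)c2F)[S@@H+:7][SiH2-:9])c(F)c1F>>Fc1c(F)c(F)c(C(c2c(F)c(F)c(F)c(F)c2F)[S:7][SiH3:9])c(F)c1F`: Si9-H7 has to form and S7-H7 has to break. H7 starts on S7 and ends on Si9. Reading the left side: S7 carries H7, Si9 and the carbon that bears the two pentafluorophenyl rings, with a formal plus charge on S7 and a formal minus charge on Si9. Si9 also has two hydrogens of its own. On the right side both formal charges are gone, S7 has two neighbours, that carbon and Si9, and Si9 has three hydrogens, the former H7 among them. The carbon and its two rings are drawn alike on both sides.

As drawn, from left to right, this step is a shift of a hydrogen from sulfur to silicon in the Lewis adduct of a silylene with a single thiol molecule, the second half of the insertion into the S-H bond, computed in the gas phase.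

The saddle point and the minima on both sides were optimised at B3LYP-D3(BJ)/def2-SVP, and each of the other levels is a single point on those geometries. Questions to pin down for this saddle point: how high is the barrier for moving H7 from S7 to Si9? What does each of the other levels give on the same geometries? How far is each of those barriers from the value at the level of the geometry?

For what comes next, unless something else is named, an energy here is an electronic energy at B3LYP-D3(BJ)/def2-SVP in the gas phase and a barrier is counted from the reactant at its lowest located minimum. Starting where the structures were found, the calculation gives a barrier of 15.2 kcal/mol at B3LYP-D3(BJ)/def2-SVP in the gas phase, in electronic energy, above the reactant at its lowest located minimum. The level that swaps the basis set gives a barrier of 17.6 kcal/mol at B3LYP-D3(BJ)/6-31G(d)//B3LYP-D3(BJ)/def2-SVP in the gas phase, in electronic energy, above the reactant at its lowest located minimum. With that basis set kept and a different functional in place, the step has a barrier of 18.6 kcal/mol at M06-2X/6-31G(d)//B3LYP-D3(BJ)/def2-SVP in the gas phase, in electronic energy, above the reactant at its lowest located minimum. The last level changes both functional and basis set, and it gives a barrier of 16.2 kcal/mol at ωB97X-D/6-311+G(d,p)//B3LYP-D3(BJ)/def2-SVP in the gas phase, in electronic energy, above the reactant at its lowest located minimum.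

Now the other end of the path, from the reactant to the product `Fc1c(F)c(F)c(C(S[SiH3])c2c(F)c(F)c(F)c(F)c2F)c(F)c1F`, taken in the same order. Where the structures were found, the step has a reaction energy of -43.7 kcal/mol at B3LYP-D3(BJ)/def2-SVP in the gas phase, in electronic energy, between the reactant and the product, each at its lowest located minimum. The swapped basis set gives a reaction energy of -44.6 kcal/mol at B3LYP-D3(BJ)/6-31G(d)//B3LYP-D3(BJ)/def2-SVP in the gas phase, in electronic energy, between the reactant and the product, each at its lowest located minimum. The different functional on that basis set gives a reaction energy of -47.2 kcal/mol at M06-2X/6-31G(d)//B3LYP-D3(BJ)/def2-SVP in the gas phase, in electronic energy, between the reactant and the product, each at its lowest located minimum. The last level gives a reaction energy of -46.8 kcal/mol at ωB97X-D/6-311+G(d,p)//B3LYP-D3(BJ)/def2-SVP in the gas phase, in electronic energy, between the reactant and the product, each at its lowest located minimum.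

That leaves the barrier differences, again in the same order. For the swapped basis set, in electronic energy in the gas phase, the change from B3LYP-D3(BJ)/def2-SVP to B3LYP-D3(BJ)/6-31G(d)//B3LYP-D3(BJ)/def2-SVP raises the barrier, counted from the reactant at its lowest located minimum, by 2.4 kcal/mol. For the next level, in electronic energy in the gas phase, the change from B3LYP-D3(BJ)/def2-SVP to M06-2X/6-31G(d)//B3LYP-D3(BJ)/def2-SVP raises the barrier, counted from the reactant at its lowest located minimum, by 3.4 kcal/mol. For the last one, in electronic energy in the gas phase, the change from B3LYP-D3(BJ)/def2-SVP to ωB97X-D/6-311+G(d,p)//B3LYP-D3(BJ)/def2-SVP moves the barrier, counted from the reactant at its lowest located minimum, by 1.0 kcal/mol: the two values count as about the same.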